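Start with the drawing, and with which groups sit at the reacting atoms: `C[N+:3](C)([C@H:9](C=O)[CH3:5])[O-:6]>>O=C[CH:9]=[CH2:5].C[N:3](C)[OH:6]`. The step drawn here, read from left to right, is a Cope elimination. The reactant is an amine oxide: N3 carries a formal plus charge, two methyl groups, C9 and O6, and O6 carries a formal minus charge. C9 is drawn as a stereocentre, with one hydrogen and a formyl group on it. Next to C9 sits C5, a methyl carbon that holds H5. Bond changes: H5 passes from C5 to O6, as H5-C5 breaks and H5-O6 forms. C9-N3 breaks as well. C5-C9 rises to a double bond. The two products, both neutral as drawn, are acrolein, with the formyl group on the alkene carbon C9, and dimethylhydroxylamine. Every barrier is taken from the reactant at its lowest located minimum; every barrier here is an electronic energy at B3LYP-D3(BJ)/def2-SVP; the geometries are those optimised in the gas phase, and a solvent model enters by single-point energies on them. In the gas phase this step's barrier is 11.3 kcal/mol; in a conductor-like polarizable continuum model of acetonitrile it is 16.7 kcal/mol: the change of medium shifts the barrier by +5.4 kcal/mol. Taking the 73 counted steps of the class together, the shifts centre on a median of +4.5 kcal/mol, with eight of ten inside +2.5 kcal/mol to +5.5 kcal/mol; this step, itself counted, lies within that span. Should a further step of the class come up, the barrier in the conductor-like model of acetonitrile is estimated as the one in the gas phase plus 4.5 kcal/mol; that estimate has a margin of 2.0 kcal/mol (so far does the span reach from its median); what the margin covers is the shift's spread among the counted steps, not a model's error. For the step at hand, 11.3 kcal/mol plus 4.5 kcal/mol gives 15.8 kcal/mol, while the conductor-like model of acetonitrile gives 16.7 kcal/mol, a distance of 0.9 kcal/mol, inside the margin; without the 4.5 kcal/mol of the rule the gap is 5.4 kcal/mol. This step's gas-phase barrier is better taken from ωB97M-V/def2-TZVP, which on the same geometries gives 24.1 kcal/mol.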